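`O=[N+]([O-])/[CH:7]=[CH:9]/[CH:4]=[CH2:3].O=C1OCC[C:2]1=[CH2:5]`

Six atoms make up the ring in which the bonds change: C3, C4, C9, C7, C2 and C5, here as drawn for the nitro member, `O=[N+]([O-])/[CH:7]=[CH:9]/[CH:4]=[CH2:3].O=C1OCC[C:2]1=[CH2:5]>>O=C1OCC[C@:2]12[C@H:7]([N+](=O)[O-])[CH:9]=[CH:4][CH2:3][CH2:5]2`. Two new bonds close this ring, C3-C5 and C7-C2. One member starts from the diene `[CH2:3]=[CH:4]/[CH:9]=[CH:7]/[N+](=O)[O-]`, the other from the diene `[CH2:3]=[CH:4]/[CH:9]=[CH:7]/C`, and both meet the same partner, `C=C1CCOC1=O`. What exactly has been changed, and where? The group on C7, a nitro group in one member and a methyl group in the other, stands on an atom that gains a bond.

That leaves three things to find out. What does this one swap do to the barrier? What happens at each of the new bonds? Where does charge sit on the reacting atoms?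

A number means something only once its terms are plain: energies are given in electronic energy at ωB97M-V/def2-TZVP//B3LYP-D3(BJ)/def2-SVP in the gas phase and a barrier is counted from the separated molecules, unless something else is named. The members are compared by their endo transition states, and the exo ones are left out. Now the barrier itself: from the methyl member to the nitro member the barrier in electronic energy above the separated molecules at ωB97M-V/def2-TZVP//B3LYP-D3(BJ)/def2-SVP in the gas phase goes down by 1.2 kcal/mol, from 18.2 kcal/mol to 17.0 kcal/mol. Does the direction hang on the method? The barrier in electronic energy above the separated molecules at B3LYP-D3(BJ)/def2-SVP in the gas phase for the nitro member, 8.4 kcal/mol, is lower than that for the methyl member, 11.1 kcal/mol.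

The transition states have to be read next, with two terms fixed: bond orders are Wiberg bond orders in the IAO basis and charges are IAO charges, at B3LYP-D3(BJ)/def2-SVP. The group stands on C7. The bond to ask about now is C7-C2, beside its partner C3-C5. How long is each in the nitro member? C3-C5 at the transition state of the nitro member, 2.06 Å, is shorter than C7-C2, 2.53 Å. And in the methyl member? C3-C5 at the transition state of the methyl member, 2.06 Å, is shorter than C7-C2, 2.55 Å. A length is one measure and progress another: which bond has come further in each member? At the transition state of the nitro member, C7-C2 is less advanced than C3-C5, and C3-C5 is further along than C7-C2 at the transition state of the methyl member. Where on the path do the two stand? The transition state is early in both members. How do the members compare at the new bonds? The two members are about the same in the C3-C5 distance, the C7-C2 distance and the charge on C5, all at the transition state.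

Where does the step end? The reaction energy in electronic energy between the separate, relaxed molecules of the two sides at ωB97M-V/def2-TZVP//B3LYP-D3(BJ)/def2-SVP in the gas phase for the methyl member, -45.5 kcal/mol, and that for the nitro member, -45.6 kcal/mol, are about the same.

What remains is charge at the transition state. The atom with the group shows a charge of -0.11 e on C7 at the transition state of the nitro member and a charge of -0.09 e on C7 at the transition state of the methyl member. At the methylene end of the diene, the charge on C3 at the transition state of the nitro member, -0.22 e, is more positive than that at the transition state of the methyl member, -0.25 e. The partner of C7 in the new bond is C2, and there the charge on C2 at the transition state of the methyl member, -0.09 e, is more negative than that at the transition state of the nitro member, -0.04 e. Does the charge on C2 go along with the barrier here?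

In this pair the lower barrier in electronic energy above the separated molecules at ωB97M-V/def2-TZVP//B3LYP-D3(BJ)/def2-SVP in the gas phase goes with the less negative charge on C2 at the transition state.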